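`C/[CH:2]=[C:5](O)/[C:9](C)=[N:3]/N`

One bond has to be made here, C2-N3, and nothing has to be broken outright. The open chain `C/[CH:2]=[C:5](O)/[C:9](C)=[N:3]/N` carries a carbon-carbon double bond at C5-C2 and a carbon-nitrogen double bond at C9-N3, joined through C5-C9. When C2-N3 closes, C5-C2 drops to a single bond, C5-C9 rises to a double bond, and C9-N3 drops to a single bond. The result is `C[CH:2]1[N:3](N)[C:9](C)=[C:5]1O`, a ring of four atoms that keeps the hydroxyl group on C5, the amino group on N3, and a methyl group each on C2 and C9. At the saddle point the reacting atoms form a ring of four atoms as well. The whole change reads `C/[CH:2]=[C:5](O)/[C:9](C)=[N:3]/N>>C[CH:2]1[N:3](N)[C:9](C)=[C:5]1O`.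

The saddle point and the minima on either side of it were optimised at B3LYP-D3(BJ)/def2-SVP in the gas phase. The other levels are single points on those same geometries. As someone who plans reactions and only borrows such numbers, I have two plain questions. How high is the climb to this ring closure? And how much does the answer depend on the level that is quoted with it?

A word on bookkeeping comes before any energy: energies are given in electronic energy at B3LYP-D3(BJ)/def2-SVP in the gas phase, unless something else is named, and a barrier is counted from the minimum at the reactant end of the path.

The shifts come before the barriers. The geometry's own level contains a dispersion term, and it can be taken out: at B3LYP-D3(BJ)/def2-SVP, in electronic energy, the D3(BJ) dispersion term moves the barrier, counted from the minimum at the reactant end of the path, by 0.0 kcal/mol, which counts as about the same. Next comes the remaining level of the set: set against B3LYP-D3(BJ)/def2-SVP, ωB97M-V/def2-TZVP//B3LYP-D3(BJ)/def2-SVP moves the barrier, counted from the minimum at the reactant end of the path, by 0.1 kcal/mol, which counts as about the same, both in electronic energy in the gas phase.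

Now the barriers themselves, in the same order of levels. For the closing of C2-N3, on the geometries optimised at B3LYP-D3(BJ)/def2-SVP, the saddle point's and those of the minima on both sides, the barrier in electronic energy above the minimum at the reactant end of the path in the gas phase comes to 44.9 kcal/mol at B3LYP-D3(BJ)/def2-SVP, 44.9 kcal/mol at B3LYP/def2-SVP and 44.9 kcal/mol at ωB97M-V/def2-TZVP.

What about the energy of the closed ring against the open chain? The optimised minima at the geometry's own level show a reaction energy in electronic energy between the minima at the two ends of the path at B3LYP-D3(BJ)/def2-SVP in the gas phase that comes to 25.3 kcal/mol. With the dispersion term left out, the calculation finds a reaction energy in electronic energy between the minima at the two ends of the path at B3LYP/def2-SVP//B3LYP-D3(BJ)/def2-SVP in the gas phase that comes to 25.4 kcal/mol. The remaining single points yield a reaction energy in electronic energy between the minima at the two ends of the path at ωB97M-V/def2-TZVP//B3LYP-D3(BJ)/def2-SVP in the gas phase that comes to 20.6 kcal/mol.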